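A: The forecaster saw the drawn step, `C[N:3](C)[C:1](=O)C[N:2]=[C:9](N)N>>C[N:3](C)[C:9](N)(N)[N:2]1C[C:1]1=O`, along with the bonds that change, the level and the medium. It saw nothing of the calculation's numbers.

B: What does the drawing itself say?

A: N3 starts on the carbonyl carbon C1 and ends on C9, the carbon that bears the two amino groups. N3-C1 breaks, N3-C9 forms, C1-N2 forms, and C9-N2 drops to a single bond. The product carries a three-membered ring with the carbonyl group in it.

B: What costs did the forecaster read from that?

A: It argued that the amide stabilization at N3 would have to be given up. The forecaster reasoned that the new ring should be costly as well. The forecaster thought that C9 would lose its double bond and the delocalization of the guanidine unit. It judged that N3 would have to cross a four-membered array of C1, N2, C9 and N3 with poor orbital alignment.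

B: And the look of the saddle point?

A: The forecaster concluded that the product should lie above the reactant by a wide gap. It expected a transition state that resembles the product closely, so a late one. C1-N2 should be almost formed by then, with N3-C1 largely broken and N3 on its way to C9.

B: Now the calculation. How high is the climb?

A: The level is ωB97M-V/def2-TZVP//B3LYP-D3(BJ)/def2-SVP in the gas phase and the energies are given in electronic energy, unless something else is named; a barrier is counted from the minimum at the reactant end of the path. The step then needs a barrier in electronic energy above the minimum at the reactant end of the path at ωB97M-V/def2-TZVP//B3LYP-D3(BJ)/def2-SVP in the gas phase that comes to 66.5 kcal/mol. The blind forecast of 55.0 kcal/mol for the barrier in electronic energy above the minimum at the reactant end of the path at ωB97M-V/def2-TZVP//B3LYP-D3(BJ)/def2-SVP in the gas phase came out 11.5 kcal/mol too low.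

B: What separates the two ends?

A: Next comes a reaction energy of 45.6 kcal/mol in electronic energy between the minima at the two ends of the path at ωB97M-V/def2-TZVP//B3LYP-D3(BJ)/def2-SVP in the gas phase.

B: On to the geometry, starting with the ring bond C1-N2.

A: The calculation has a C1-N2 distance of 1.34 Å at the product end of the path and a C1-N2 distance of 1.61 Å at the transition state. The forecast of 1.62 Å for C1-N2 came out 0.01 Å too long, which counts as a hit.

B: The bond that N3 leaves?

A: The optimised structures have an N3-C1 distance of 1.37 Å at the reactant end of the path and an N3-C1 distance of 1.82 Å at the transition state. The forecast of 2.05 Å for N3-C1 came out 0.23 Å too long.

B: And the bond that N3 makes to C9?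

A: The optimised geometries give an N3-C9 distance of 1.45 Å at the product end of the path and an N3-C9 distance of 1.59 Å at the transition state.

B: Now the look of the saddle point, bond by bond.

A: By bond order is meant the Wiberg bond order in the IAO basis, by charge the IAO charge, at B3LYP-D3(BJ)/def2-SVP. The three bonds stand at N3-C9 with a bond order of 0.79 at the transition state, C1-N2 with a bond order of 0.68 and N3-C1 with a bond order of 0.49.

B: How far has each come?

A: N3-C9 has covered 79% of the way to its product bond order. For the two bonds at C1, C1-N2 has covered 58% of the way to its product bond order, and N3-C1 has covered 60% of the way to its product bond order. The guess that C1-N2 would be further along than N3-C9 does not hold: N3-C9 is ahead of both bonds at C1.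

B: Do those two move as a pair?

A: Along the path N3-C1 and C1-N2 change together, and along the path the bonds change in one stage.

B: And all three as a group?

A: The three forming and breaking bonds have made 66% of their change in bond order on average at the transition state. The blind forecast that the transition state would be late holds: the saddle point is late.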